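How high is the barrier to turning this amide over? Start with the drawing.

`CC(C)(c1cn2c(cc1)n[c:2]([c:1]2[NH:5][C:3]([c:6]1cc(c(C(F)(F)F)cc1F)-c1ncccn1)=[O:7])-c1ccccc1)O`

The moving part is C3-N5: C3 carries O7 and, through C6, the fluorinated benzene ring, while N5 carries H5 and, through C1, the fused heteroaryl. What happens here is a turn about the carbon-nitrogen bond of an N-aryl amide. The side of O7 is held by H5 in the starting form and by C1 in the final form. A neural network potential named OrbMol v2 provided energies and coordinates.

A forecaster was given the structures, the kind of step and a remark on the starting form, and no number. It read the starting form as the unusual cis form of a secondary amide, with the fused heteroaryl across from oxygen and pressed against the fluorinated ring. The normal trans final form, it reasoned, relieved that clash and gained a weak contact between H5 and the ortho fluorine, perhaps also one between O7 and a ring hydrogen of the heteroaryl. It therefore placed the final form clearly below the starting form, with some face-to-face attraction between the rings in the starting form limiting the gap. For the climb, it began from the usual cost of turning a secondary amide out of its stable trans form, weighed the electron-poor acyl ring against the weak pull of the probably twisted aryl on nitrogen, and then cut the figure for a starting form already strained and higher in energy. At the top of the barrier it pictured the nitrogen lone pair perpendicular to the carbonyl system, with resonance lost, the bond stretched and the nitrogen pyramidalised.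

OrbMol v2 stands in for ωB97M-V in def2-TZVPD. Here is what it found. Counting starts at the starting minimum, in gas-phase electronic energy, except where stated. The answer is a barrier of 18.4 kcal/mol in electronic energy. The barrier belongs to a single starting conformer. Beside it stand a free energy barrier of 17.3 kcal/mol at 298 K and one atmosphere (low modes treated after Grimme) and a barrier of 15.9 kcal/mol in electronic energy for the way back. The end lies 2.5 kcal/mol above the start in electronic energy. In free energy at 298 K, the end minus the start is 1.8 kcal/mol.

Now follow the atoms through the turn. The torsion angle O7-C3-N5-H5 runs from about 5° through 78° at the top of the barrier to about 180°. The torsion O7-C3-N5-C1 is about 170° in the starting form, -61° at the top of the barrier and about -5° in the final form. In the starting form C3-N5 is 1.38 Å, at the top of the barrier 1.44 Å, in the final form 1.37 Å. At the top of the barrier the sum of the three bond angles at N5 comes to about 345°; it is 358° in the starting form and 360° in the final form. At the top of the barrier both groups on N5 lean toward O7, one on each face of the carbonyl plane. The group joined through C1-N5 turns as well: the tilt about C1-N5, counted from flat, is about 55° in the starting form, about 80° at the top of the barrier and about 65° in the final form. A turn about C3-C6 comes with the motion: C3-C6 is 1.50 Å in the starting form, 1.49 Å at the top of the barrier and 1.51 Å in the final form. Just one of the two ways over the top was followed.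

Now set the forecast against the calculation. For the barrier in electronic energy the forecast came to 12.5 kcal/mol, 5.9 kcal/mol too low. The guess of -6.0 kcal/mol for end minus start in electronic energy ended up 8.5 kcal/mol too low. The guess of 1.44 Å for the axis at the transition state met the computed value.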